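Student: In `COc1ccc(-c2coc3cc(O)cc(O)c3c2=O)cc1[CH:2]=[O:8].c1ccc(N2N=C3CCCN3[C:7]2)cc1.CO>>COc1ccc(-c2coc3cc(O)cc(O)c3c2=O)cc1[C@H:2]([O-:8])[c:7]1n2c(n[n+]1-c1ccccc1)CCC2.CO`, which bonds change, and what does the calculation say about them?

Tutor: Begin with C2-C7: that bond forms, joining the aldehyde carbon C2 to the carbene carbon C7. No drawn bond breaks. C2-O8 falls to a single bond, and in the product O8 carries a negative charge. The change drawn is an addition of an N-heterocyclic carbene to an aldehyde, with methanol beside the oxygen.

Now look at what sits on the reacting atoms. C2 carries a hydrogen and an aromatic ring, and the neighbouring ring position bears the methoxy group. C7 carries no hydrogen and has a nitrogen on either side. The carbene's ring is five-membered, holds three nitrogens and shares a bond with a second five-membered ring. A phenyl group sits on one of those nitrogens, and in the product the formal positive charge stands on that nitrogen.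

Three things are open. How close are C2 and C7 at the saddle point? How far has C2-O8 moved from a double bond there? How large is the barrier?

The computed structure shows C2-C7 at 1.99 Å at the saddle point, set beside C2-C7 at 1.52 Å at the product end of the path. Bond orders are Wiberg values, from GFN2-xTB. The forming bond and the carbonyl bond show a C2-C7 bond order of 0.42 in the transition structure and a C2-O8 bond order of 1.51.

Now the energy. Both energies and geometries were taken from OrbMol v2, a neural network potential. The potential approximates ωB97M-V/def2-TZVPD. A small network taught on like steps at the potential's target DFT level corrected the electronic energies. Gas-phase electronic energy is meant, measured from the reactant-side minimum; in that minimum the molecules form a single complex. This step has a barrier that comes to 8.1 kcal/mol. It closes with a reaction energy of -2.3 kcal/mol from the first minimum to the last, with the products together as one complex. Just one starting conformer and arrangement of the partners was followed. A hydrogen bond that is not drawn joins a hydroxyl hydrogen of the methanol to O8 at all three points.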